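`c1cc([C:2]([CH:1]=[C:9]=[O:7])=[O:4])ccn1.C[C:8]#[CH:6]>>C[c:8]1[c:9](=[O:7])[cH:1][c:2](-c2ccncc2)[o:4][cH:6]1`

`F[C:2]([CH:1]=[C:9]=[O:7])=[O:4].C[C:8]#[CH:6]>>C[c:8]1[c:9](=[O:7])[cH:1][c:2](F)[o:4][cH:6]1`

As drawn, from left to right, either reaction is a [4+2] cycloaddition of an alpha-oxoketene with an alkyne to a 4H-pyran-4-one.

The single change between the two structures is the group on C2: the 4-pyridyl member carries a pyridine ring there, joined through the ring carbon opposite the nitrogen, and the fluoro member carries a fluorine atom. In each alpha-oxoketene, C2 is a carbonyl carbon double-bonded to O4. C1 bears one hydrogen and links C2 to the ketene carbon C9, which is double-bonded to O7. The alkyne in both reactions is propyne: C6 is its terminal carbon with one hydrogen, and C8 bears the methyl group.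

Two bonds form, O4-C6 and C9-C8, and no bond breaks as drawn. C1-C9 drops to a single bond, C2-C1 rises to a double bond, O4-C2 drops to a single bond, and the C6-C8 triple bond becomes a double bond. The varied group stands on C2, which gains no new neighbour and loses none; C2 is directly bonded to O4, an atom that gains a new bond.

Each product holds a six-membered ring with one oxygen. Its ring runs O4, C2, C1, C9, C8, C6, with C9 as the carbonyl carbon bearing O7 and the methyl group on C8.

A barrier means, for both members, the height above the separated molecules; a gap is called only where it is larger than 1.0 kcal/mol; electronic energy and the level B3LYP-D3(BJ)/def2-SVP hold for every barrier here; no structure is optimised anew in the solvent model: the geometries are the gas-phase ones. In the gas phase the barrier is 16.0 kcal/mol for the 4-pyridyl member and 17.5 kcal/mol for the fluoro member; between the two lies a gap of 1.5 kcal/mol, the 4-pyridyl member being the lower. In a conductor-like polarizable continuum model of acetonitrile one finds a barrier of 19.3 kcal/mol for the 4-pyridyl member and of 20.6 kcal/mol for the fluoro member; between the two lies a gap of 1.3 kcal/mol, the 4-pyridyl member being the lower. With the change of medium the 4-pyridyl member's barrier moves by +3.3 kcal/mol and the fluoro member's by +3.1 kcal/mol; taken as the fluoro member's barrier less the 4-pyridyl member's, the gap is +1.5 kcal/mol in the gas phase and +1.3 kcal/mol in the conductor-like model of acetonitrile, a move of 0.2 kcal/mol. Taking the counted pairs of the class together, 299 pairs of 216 reactions, the sizes of the moves have these medians: 2.6 kcal/mol for a barrier, 0.4 kcal/mol for a gap; for eight of ten gaps the move is 0.7 kcal/mol or less; of the 196 pairs whose gap is called in the gas phase, the order is kept in the conductor-like model of acetonitrile by 170, turned round by 2 and too close to call for 24; the count holds this pair too. If a further pair of this class is in question, the estimate of the gap in the conductor-like model of acetonitrile is the gap in the gas phase, to within 0.7 kcal/mol in eight cases of ten; a barrier by itself moves by 2.6 kcal/mol in the median, at least twice as far as a gap (0.4 kcal/mol); these numbers leave aside how near the continuum model comes to the truth. Here the gap moves by 0.2 kcal/mol and so lies within the 0.7 kcal/mol that eight of ten keep; the order of the two holds, with the 4-pyridyl member the lower in the gas phase as in the conductor-like model of acetonitrile.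

How often such an estimate holds was counted on some computed cases of the class; for further cases it may hold less often.

On the same geometries the more reliable ωB97M-V/def2-TZVP gives gas-phase barriers of 24.2 kcal/mol for the 4-pyridyl member and 25.7 kcal/mol for the fluoro member.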